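`c1ccc([C:1]([O:8][CH2:7][CH:2]=[CH2:5])=[S:4])cc1>>c1ccc([C:1](=[O:8])[S:4][CH2:5][CH:2]=[CH2:7])cc1`
`C[C:1]([O:8][CH2:7][CH:2]=[CH2:5])=[S:4]>>C[C:1](=[O:8])[S:4][CH2:5][CH:2]=[CH2:7]`
Read from left to right, both reactions drawn here are of one class: each is a [3,3] rearrangement of an O-allylic thiono compound to the S-allylic thiolo compound, drawn as one step.

Both reactions involve the same six reacting atoms, and each label names the same atom in both. In each reactant, an allyl group is bound through its methylene carbon C7 to the oxygen O8; C7 is joined to C2, and C2 carries a terminal double bond to C5. O8 is bound to C1, and C1 carries a double bond to the sulfur S4. The six atoms C1, O8, C7, C2, C5 and S4 make up the ring of the rearrangement. S4-C5 forms and O8-C7 breaks in the same step. C1-O8 rises to a double bond and S4-C1 drops to a single bond; C7-C2 rises to a double bond and C2-C5 drops to a single bond. The one group that is changed stands on C1: a phenyl ring in the phenyl member, a methyl group in the methyl member. C1 is thus a ring atom that keeps both of its neighbours, and it stands next to S4 and O8, the two atoms at which a bond forms or breaks. The reactants are allyl esters of thionobenzoic acid in the phenyl member and of thionoacetic acid in the methyl member. The products are the allyl thiol esters of benzoic acid and of acetic acid, in the same order.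

For either member a barrier is the height above the reactant at its lowest located minimum; the level B3LYP-D3(BJ)/def2-SVP and the gas phase apply to every barrier here; each structure is optimised at B3LYP-D3(BJ)/def2-SVP, and the harmonic frequencies are computed on it at the same level; which barrier is the lower is said only for gaps over 1.0 kcal/mol; the free energies are for 298.15 K, each molecule taken as an ideal gas at 1 atm. The barriers in electronic energy are 28.3 kcal/mol for the phenyl member and 30.4 kcal/mol for the methyl member, a gap of 2.1 kcal/mol with the phenyl member as the lower. The phenyl member comes to a barrier of 28.1 kcal/mol in free energy, the methyl member to one of 29.2 kcal/mol: the phenyl member has the lower barrier, by 1.1 kcal/mol. Going from electronic energy to free energy, the barrier of the phenyl member moves by -0.2 kcal/mol, that of the methyl member by -1.2 kcal/mol; the gap between the two, counted as the methyl member's barrier less the phenyl member's, changes from +2.1 kcal/mol to +1.1 kcal/mol, by 1.0 kcal/mol. Taking the counted pairs of the class together, 143 pairs of 121 reactions, by size, the median move is 0.8 kcal/mol for a barrier and 0.5 kcal/mol for a gap, and eight gaps of ten move by 1.1 kcal/mol or less; of the 79 pairs whose gap is called in electronic energy, the order in free energy is the same in 61, the reverse in none and too close to call in 18; the count takes in this pair too. For a further pair of this class, the gap in free energy is usually found within 1.1 kcal/mol of the gap in electronic energy; the barriers themselves move somewhat further: 0.8 kcal/mol in the median against 0.5 kcal/mol, less than twice as far; none of these numbers says how accurate the harmonic treatment is. With 1.0 kcal/mol, the move of this pair's gap lies within the allowance of 1.1 kcal/mol; the phenyl member has the lower barrier in electronic energy and in free energy alike: the order holds.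

How often such an estimate holds was counted on some computed cases of the class; for further cases it may hold less often.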